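How high is the barrier for this step? I begin with that question, and I turn to the drawing.

`C1=C([C@@H]2CCc3ccccc3[C:4]2=[O:1])CCc2ccccc21.[RuH2:6]<-1<-2(<-[NH:5](CC[P]2(C)C)CC[P]1(C)C)<-[C-]#[O+]>>C1=C([C@@H]2CCc3ccccc3[C@@H:4]2[O-:1])CCc2ccccc21.[RuH+:6]<-1<-2(<-[C-]#[O+])<-[NH:5](CC[P]1(C)C)CC[P]2(C)C`

I read the left side first. There I see a ketone, a tetralone with O1 on C4. C4 sits in a ring fused to a benzene ring. The ring carbon beside C4 is a stereocentre and carries a dihydronaphthyl group, whose ring holds a carbon-carbon double bond. That alkene stays as it is in the end form. The source of the energies and structures is OrbMol v2, a neural network potential. I read the right side next, a ruthenium complex. Ru6 carries H6 and a second hydride. In the starting complex Ru6 carries carbon monoxide and an amine pincer with two dimethylphosphino arms. N5 sits in the middle of that pincer and carries H5. H6 on the metal and H5 on the nitrogen are the atoms I watch. In the drawing C4-H6 forms while Ru6-H6 breaks. The change drawn is a hydride transfer from ruthenium to a carbonyl carbon, which gives an ion pair. In the end form C4 carries O1 and the former H6, O1 has a negative charge, and Ru6 has a positive charge.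

The drawing leaves questions open. How do the partners sit before the step? At the start the two molecules make up a single complex. Does H6 let go of Ru6 after the step? The drawing omits it, but at the end H6 is still held by Ru6 as well. What becomes of H5 and the ions? At the end H5 is still on N5 and holds O1, and the two ions lie together as a pair.

I take the moving hydride first. C4-H6 comes to 1.61 Å in the transition state, and Ru6-H6 is 1.76 Å at the saddle point. The angle Ru6-H6-C4 measures 148° at the transition state. Then I turn to H5. N5-H5 is 1.04 Å in the transition state, and O1···H5 is 1.72 Å at the saddle. At the transition state the angle N5-H5-O1 comes to 162°. I check the carbonyl and the pincer last. O1-C4 comes to 1.25 Å at the saddle point, and Ru6-N5 measures 2.18 Å at the transition state. No bond lengths are given for the start and the end, as too few were checked.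

I turn to the energies now. OrbMol v2 imitates ωB97M-V/def2-TZVPD; a small network taught at that level on like steps corrected its electronic energies. The electronic energies include no zero-point energy, while a hydrogen moves in this step. The zero is the starting minimum, with gas-phase electronic energy. The step passes through a saddle point 6.1 kcal/mol above the start. The barrier starts from a single conformer and arrangement of the partners, and a lower one may exist. Counted from the start, the final form is 3.3 kcal/mol higher. I also note an activation barrier of 2.8 kcal/mol for the way back. In one direction, forward or back, the barrier is near the error of the method. The other steps of the cycle were not computed.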